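We begin with the groups flanking each turning bond, and the first drawing is `COc1ccc(S(=O)(=O)[NH:6][c:7]2ccc[n:8][c:4]2-[c:5]2[c:1](OC)c(OC)cc[cH:2]2)cc1`, case A. Around C4-C5 of case A, N8 is bare, C7 bears a nitrogen substituent, C2 bears a hydrogen and C1 bears a methoxy group. Here the bond joins a pyridine ring at C4 to a benzene ring at C5, and the nitrogen on C7 holds H6 and a sulfonyl group leading out to a methoxyphenyl ring. The second drawing is `COc1cc[cH:14][c:15](-[c:10]2[c:9]([NH:13]C3CCCC3)n3cc(Br)ccc3[n:16]2)[c:12]1O[CH3:17]`, case B. Next to the axis of case B, C12 bears a methoxy group, C14 bears a hydrogen, C9 bears a nitrogen substituent and N16 is bare. Here C10 sits in an imidazole ring fused to a pyridine ring with a bromine on it, C15 sits in a benzene ring, and the nitrogen on C9 holds H13 and a cyclopentyl ring.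

Side by side on the board, the frames are alike: each benzene ring offers a methoxy group and a hydrogen to the bond, with a further methoxy group beside the first, and each heterocycle offers a bare ring nitrogen and a carbon with an amino nitrogen. They differ in the ring holding the bond, a pyridine against an imidazole, and in what the amino nitrogen carries, a sulfonyl group against a cyclopentyl ring.

In each the step is the passage of two joined aromatic rings through a common plane. We trace each passage along a computed path. A neural network potential named OrbMol v2 yielded both geometries and energies.

Which atoms meet when case A goes through? In the flat form of case A C7 lines up with C2, and N8 with C1. The twist about C4-C5 of case A moves from about 65° through 3° at the top to about 80°. Now we look for who touches whom. On the edge where C7 of case A faces C2, the closest contact at the top is H6···H2 at 1.81 Å. The energy column goes up beside the geometry. Barriers start from the first minimum, in gas-phase electronic energy. We write down a barrier of 15.7 kcal/mol for case A. Each barrier comes from one starting conformer only. Counted from the start, the final form of case A is 1.5 kcal/mol higher.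

We turn the second drawing the same way, and the pairing repeats the one on the left of the board. Going through the plane brings C9 of case B past C14 and N16 past C12. The twist of one ring against the other of case B is about 65° at the outset, 5° at the top and about 85° at the finish. The torsion angle C9-C10-C15-C12 of case B measures -174° at the top. We check the ring frame at the pivot. C10-C15 of case B is 1.47 Å at the outset, 1.48 Å at the top and 1.48 Å at the finish. At the outset the angle C10-C15-C12 of case B is 120°, at the top 123°, at the finish 120°. Then we go to the contacts on each edge. Where C9 of case B passes C14, H13···H14 closes to 1.96 Å at the top. On the edge where N16 of case B faces C12, the closest contact at the top is N16···H17 at 2.63 Å. The energies for this path go beside them, and we write a climb of 7.5 kcal/mol to the saddle point for case B. The step of case B ends 3.6 kcal/mol above its start. We add a return barrier of case B of 3.9 kcal/mol to the column.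

We keep in mind where these numbers come from. The potential imitates ωB97M-V with def2-TZVPD. We mark the limits of the board too. Each molecule has one located transition state here, and more may exist. With both columns written, we set case B beside case A. From case B to case A the barrier goes up by 8.2 kcal/mol. We end by reading both drawings again, from the sulfonyl arm of case A to the bromine and the fused rings of case B. The molecules differ in more than the groups next to the axis.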